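Reaction to keep in mind, as drawn: `c1ccc([C:6]#[N+:9][N-:3][C:2](c2ccco2)=[O:1])cc1>>c1ccc(-[c:6]2[o:1][c:2](-c3ccco3)[n:3][n:9]2)cc1`. The step drawn here, read from left to right, is a ring closure of an N-acyl nitrile imine to a 1,3,4-oxadiazole.

Note to self, start with what hangs on the chain. A phenyl ring sits on C6, and a furan ring sits on C2, attached through the ring carbon next to the furan oxygen. That furan oxygen carries no label and is a separate atom from O1; keep the two apart. C6 has just two partners on the left: the phenyl ring and N9, through a triple bond. N9 bears the formal plus charge and is bonded to N3, which bears the formal minus charge. N3 is bonded to C2, the carbon of a carbonyl group whose oxygen is O1. So the reacting atoms make an open chain, C6, N9, N3, C2, O1, with C6 and O1 as its two ends, unbonded on the left.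

Now the changes. One new bond forms, C6-O1, and it joins the two ends of the chain. Nothing breaks, and no atom leaves: reactant and product are isomers. C2-O1 drops to a single bond. N3-C2 rises to a double bond. C6-N9, triple on the left, comes down to a double bond in a drawn form of the new ring. The two formal charges are gone.

New in the product is a ring of five atoms: one oxygen, two nitrogens, two carbons. O1 now bridges C2 and C6, with the phenyl ring still on C6 and the furan ring still on C2.

Geometries from B3LYP-D3(BJ)/def2-SVP; on them electronic energies in the gas phase, barriers from the reactant at its lowest located minimum. Between M06-2X/def2-TZVP and ωB97M-V/def2-TZVP this step's barrier moves by -3.3 kcal/mol: from 8.9 kcal/mol to 5.6 kcal/mol. Of its class 44 steps are computed alike: for them that move has a median of -3.3 kcal/mol, and eight of ten lie between -3.6 kcal/mol and -3.2 kcal/mol: this step lies inside that span. A next step of this class computed alike: its barrier at M06-2X/def2-TZVP plus the class's median, give or take 0.3 kcal/mol, is what to expect at ωB97M-V/def2-TZVP: it held in eight of ten or more of these steps. Tried on this step: 5.6 kcal/mol expected, 5.6 kcal/mol found at ωB97M-V/def2-TZVP: off by 0.0 kcal/mol, inside the allowance.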